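The first thought on seeing `CC(C)[S@@:4](=[O:7])[S:2][CH2:1]C1CCCC1>>CC(C)[S:4][OH:7].C1CCC([CH:1]=[S:2])C1` would go to the oxygen O7 on the sulfinyl sulfur S4 and to the hydrogen H1 on C1, two atoms that could meet across a ring.

As drawn, from left to right, this step is a syn elimination of a thiosulfinate over five centres, giving a thiocarbonyl compound and a sulfenic acid.

What do the structures show, atom by atom? S4 carries O7 and an isopropyl group, S2 joins S4 to C1, and C1 carries H1 and a cyclopentyl group, whose ring has five carbons as drawn. On the way to the right side, the H1-O7 bond forms, H1-C1 breaks and S2-S4 breaks. C1-S2 rises to a double bond and S4-O7 drops to a single bond. The sulfenic acid keeps the isopropyl group, and the thiocarbonyl compound keeps the cyclopentyl group. At the transition state the reacting atoms H1, C1, S2, S4 and O7 form a ring of five atoms.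

What would somebody make of this from the structures alone? The forecaster reasoned that O7 would take H1 from C1 in one move through that ring, with S2-S4 coming apart in the same move. It reasoned that the oxygen would be basic enough to take the proton.

How high should the step be? The forecaster reasoned that a sulfur leaving partner would mean a weaker and longer bond than a carbon partner would in a sulfoxide, so it expected the fragmentation to cost less. The forecaster expected a barrier lower than that of a sulfoxide for that reason.

What should the transition state look like? The forecaster reasoned that the new carbon-sulfur double bond would be a weak one and the sulfenic acid only modest in stability, so it expected a central transition state. The forecaster pictured H1 roughly midway between C1 and O7, and it guessed a length for each of those two bonds.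

Now the calculation, and the height of the step comes up for answer. The level is ωB97M-V/def2-TZVP//B3LYP-D3(BJ)/def2-SVP in the gas phase, the energies are given in electronic energy and a barrier is counted from the reactant at its lowest located minimum, unless something else is named. The computed energies set the two sides apart by a 20.5 kcal/mol reaction energy between the separate, relaxed molecules of the two sides, in electronic energy at ωB97M-V/def2-TZVP//B3LYP-D3(BJ)/def2-SVP in the gas phase. On its way across, the molecule must pass a barrier that comes to 26.2 kcal/mol above the reactant at its lowest located minimum, in electronic energy at ωB97M-V/def2-TZVP//B3LYP-D3(BJ)/def2-SVP in the gas phase. The blind forecast of 27.0 kcal/mol for the barrier in electronic energy above the reactant at its lowest located minimum at ωB97M-V/def2-TZVP//B3LYP-D3(BJ)/def2-SVP in the gas phase turned out 0.8 kcal/mol too high, which counts as a hit.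

Where does the hydrogen stand at the saddle point? The breaking bond starts out with H1-C1 measuring 1.11 Å at the reactant end of the path, and next comes H1-C1 measuring 1.39 Å at the transition state. The forecast of 1.38 Å for H1-C1 turned out 0.01 Å too short, which counts as a hit. Seen from the other end, the sulfenic acid has H1-O7 measuring 0.98 Å at the product end of the path, and back along the path stands H1-O7 measuring 1.21 Å at the transition state. The forecast of 1.22 Å for H1-O7 turned out 0.01 Å too long, which counts as a hit.

And the link between the two sulfur atoms? The path shows S2-S4 measuring 2.23 Å at the reactant end of the path, and next comes S2-S4 measuring 2.59 Å at the transition state.

What do bond orders and charges add at that point? Bond orders are Wiberg bond orders in the IAO basis and charges are IAO charges, at B3LYP-D3(BJ)/def2-SVP. The calculation has H1-C1 with a bond order of 0.42 at the transition state and H1-O7 with a bond order of 0.47. The bond order of H1-C1 at the transition state, 0.42, and that of S2-S4, 0.41, are about the same. Beside them stand C1-S2 with a bond order of 1.37 at the transition state and S4-O7 with a bond order of 1.09. The sulfinyl group begins with S4 with a charge of 0.92 e at the reactant end of the path and O7 with a charge of -0.80 e. Next come S4 with a charge of 0.64 e at the transition state and O7 with a charge of -0.65 e. The hydrogen in transit begins with H1 with a charge of 0.16 e at the reactant end of the path, and next comes H1 with a charge of 0.24 e at the transition state.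

How does the step run, and how far have its bonds come at the saddle point? The path runs in one stage, and along the path H1-C1 and H1-O7 change together. In the transfer of the hydrogen, at the transition state, H1-C1 and H1-O7 are about equally far along. Counted bond by bond, H1-C1 stands at 56% of its change in bond order at the transition state, and H1-O7 stands at 54% of its change in bond order. For the sulfur-sulfur bond, S2-S4 stands at 50% of its change in bond order. Over the whole ring, on average the three forming and breaking bonds stand at 54% of their change in bond order, with a synchronicity of 0.97 at the transition state. The blind forecast that the transition state would be central holds: the saddle point is central.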